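We begin at the reactant end of the path, before any bond has started to change. The reaction as drawn runs `O=C(c1cccc([C:3]#[N+:5][S-:6])c1)C(F)(F)F.Br[C:2]#[CH:1]>>O=C(c1cccc(-[c:3]2[n:5][s:6][cH:1][c:2]2Br)c1)C(F)(F)F`. As drawn, from left to right, this step is a 1,3-dipolar cycloaddition of a nitrile sulfide to an alkyne.

The nitrile sulfide holds its reacting atoms in a chain of three, C3, N5 and S6 in that order. As drawn, C3 and N5 are joined by a triple bond, N5 carries a positive formal charge and S6 a negative one. Neither N5 nor S6 bears a substituent. C3 is bonded to a benzene ring, and that ring carries a trifluoroacetyl group in the meta position relative to C3. This group is a ketone carbonyl whose carbon is bonded to the benzene ring on one side and to a trifluoromethyl group on the other. The second molecule is a terminal alkyne with a triple bond between C2 and C1. C2 bears a bromine atom and C1 a hydrogen atom, and these are the sole substituents on the alkyne.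

Two bonds form in this step, C3-C2 and S6-C1, and none is drawn as breaking. The two ends of the chain each take up one alkyne carbon: C3, which bears the aryl ring, bonds to C2, which bears bromine, while S6 bonds to C1, which bears hydrogen. C3-N5 is drawn as a triple bond on the left of the arrow and as a bond of the new ring on the right. C2-C1 is likewise a triple bond on the left and a ring bond on the right.

The product carries a new five-membered ring. Its atoms run C3, N5, S6, C1, C2 and back to C3. C3 still bears the aryl ring, C2 still bears bromine and C1 still bears hydrogen. The carbon with bromine therefore stands next to the carbon with the aryl ring, and the carbon with hydrogen stands next to sulfur. The trifluoroacetyl group, with its carbonyl and its three fluorine atoms, is drawn the same on both sides of the arrow, as is the carbon-bromine bond.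

At B3LYP-D3(BJ)/def2-SVP in the gas phase: electronic energies, counted from the complex of the two partners; a bond's progress is the share made of its change in Wiberg bond order between the path's two ends. 15.0 kcal/mol up to the saddle point, -77.2 kcal/mol from end to end of the path. The saddle point has C3-C2 at 2.40 Å (bond order 0.20) and S6-C1 at 2.68 Å (bond order 0.25). At the saddle point the two forming bonds have come 18% of their way on the mean; its class, 205 steps computed alike, has a median of 18%, with eight of ten from 16% to 20%: this step lies inside that span. Halved at the median of their reaction energies, -75.4 kcal/mol, these steps show a median of 17% at the saddle points of the more downhill half and of 19% in the other half: in this class the bonds have come less far at the saddle points of the more downhill steps; this step is of the more downhill half. Three classes, computed alike and ordered by their median reaction energies, each with that median and, behind it, the median of how far the bonds have come at its saddle points: this step's class, 205 steps: -75.4 kcal/mol, 18%; a loss of carbon dioxide from a beta-lactone ([2+2] cycloreversion to an alkene), 142 steps: -14.7 kcal/mol, 59%; a cheletropic loss of carbon monoxide from a cyclic ketone to a diene, 333 steps: +28.4 kcal/mol, 58%. Within 2 points of the median of this step's class: there lie eight of ten or more of its steps, and so much a next step of the class has to allow for; less far the more downhill that next step is. B3LYP-D3(BJ)/def2-SVP puts this step's reaction energy too high: on the same geometries ωB97M-V/def2-TZVP gives -86.2 kcal/mol. At ωB97M-V/def2-TZVP the median reaction energy for this step's class would be about -83 kcal/mol in place of -75.4 kcal/mol.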